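`Clc1ccc([N:2]=[N+:5]=[N-:1])cc1.C1[CH:9]=[CH:6]1>>Clc1ccc([N:2]2[N:5]=[N:1][C@H:6]3C[C@@H:9]23)cc1`

`CC(C)(C)[N:2]=[N+:5]=[N-:1].C1[CH:9]=[CH:6]1>>CC(C)(C)[N:2]1[N:5]=[N:1][C@@H:6]2C[C@H:9]12`

One class holds both reactions shown: taken from left to right as drawn, either one is a 1,3-dipolar cycloaddition of an azide to an alkene.

One thing differs between the two drawings: the group on N2, a 4-chlorophenyl group in the 4-chlorophenyl member and a tert-butyl group in the tert-butyl member. On the left-hand side of each reaction stand two molecules: the organic azide, with its chain of nitrogens N2, N5 and N1, and cyclopropene, whose ring double bond runs between C9 and C6. On the right-hand side stands one molecule with two fused rings. Two new bonds appear in it, N2-C9 and N1-C6, and they close a ring of five atoms: N2, N5, N1, C6 and C9. That ring shares the C9-C6 edge with the three-membered carbon ring of the former cyclopropene. C9-C6 drops to a single bond, and N2-N5 drops to a single bond as well. The plus charge on N5 and the minus charge on N1 are gone. The changed group sits directly on N2, an atom that gains a bond, on both sides of each reaction. In the 4-chlorophenyl member a ring carbon makes that attachment, with the chlorine at the opposite end of the benzene ring; in the tert-butyl member the attachment runs through the central carbon of the group.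

Right-hand side less left-hand side, taken between the separate, relaxed molecules of the two sides: that is either member's reaction energy; the structures of reactants and products were optimised once, in the gas phase, and both media use them; two reaction energies within 1.0 kcal/mol of each other are too close to call; otherwise the more negative one is named as the lower; the level B3LYP-D3(BJ)/def2-SVP and electronic energy are common to the four reaction energies.

In the gas phase the reaction energy of the 4-chlorophenyl member is -54.3 kcal/mol and that of the tert-butyl member -52.2 kcal/mol, so that the 4-chlorophenyl member lies 2.1 kcal/mol lower.

In a conductor-like polarizable continuum model of acetonitrile the 4-chlorophenyl member shows a reaction energy of -56.4 kcal/mol, the tert-butyl member one of -54.2 kcal/mol, so that the 4-chlorophenyl member lies 2.2 kcal/mol lower.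

The tert-butyl member's reaction energy less the 4-chlorophenyl member's equals the energy of an exchange on paper, in which the tert-butyl member's reaction runs forwards and the 4-chlorophenyl member's backwards.

As the medium changes, the 4-chlorophenyl member's reaction energy shifts by -2.1 kcal/mol, the tert-butyl member's by -2.0 kcal/mol; the difference between the two changes by 0.1 kcal/mol, from +2.1 kcal/mol to +2.2 kcal/mol.

For 837 counted pairs from 758 reactions of the class, this change of medium shifts a reaction energy by 1.0 kcal/mol and the difference within a pair by 0.5 kcal/mol, median sizes; in eight pairs out of ten the difference changes by at most 1.3 kcal/mol; a lower member is named in the gas phase in 574 pairs; in the conductor-like model of acetonitrile that member stays lower in 505, gives way in 8, and the call is too close in 61; this pair is one of the pairs counted for the class.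

Looking ahead to the next pair of this class, carry the difference in the gas phase over unchanged; eight times out of ten the difference in the conductor-like model of acetonitrile lies within 1.3 kcal/mol of that; of the 574 ranked pairs the ranking survives in 505; one reaction energy alone shifts by 1.0 kcal/mol in the median, at least double the 0.5 kcal/mol of a difference; the accuracy of the continuum model is not what these counts test.

The rule, applied to this pair, misses by 0.1 kcal/mol, within the 1.3 kcal/mol allowed; and the 4-chlorophenyl member keeps the lower reaction energy from the gas phase to the conductor-like model of acetonitrile.

How often such an estimate holds was counted on some computed cases of the class; for further cases it may hold less often.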